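Which bonds have to be made and broken between the labelled atoms in `O=[C:6]=[CH:5]F.CC(C)(C)OC[CH:7]=[O:8]>>CC(C)(C)OC[C@H:7]1[C@@H:5](F)[C:6](=O)[O:8]1`, and what does each molecule bring to them?

As drawn, from left to right, this step is a [2+2] cycloaddition of a ketene with a carbonyl compound to a beta-lactone.

The bonds to be made are C5-C7 and C6-O8, and neither is present on the reactant side. No bond between two labelled atoms is gone on the product side. The C5-C6 double bond drops to a single bond, and the C7-O8 double bond drops to a single bond.

The reactant side holds two separate molecules. One is the ketene `O=[C:6]=[CH:5]F`, in which C6 is the central carbon and C5 is the terminal carbon, bearing a fluorine atom and a hydrogen atom. The other is the aldehyde `CC(C)(C)OC[CH:7]=[O:8]`, in which C7 is the carbonyl carbon and O8 the carbonyl oxygen; C7 bears a hydrogen atom and a tert-butoxymethyl group.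

The product side holds one molecule, the beta-lactone `CC(C)(C)OC[C@@H:7]1[O:8][C:6](=O)[C@@H:5]1F`. The new bonds C5-C7 and C6-O8 close its four-membered ring of C5, C6, O8 and C7. In this ring, C6 is the carbonyl carbon of the lactone and O8 is the ring oxygen. C5 and C7 are both drawn as stereocentres, each with a defined configuration.

The level is B3LYP-D3(BJ)/def2-SVP in the gas phase, for geometries and harmonic frequencies too; in this class two molecules become one; the two reaction energies told here are taken between the separate, relaxed molecules of the two sides, as the product side's energy less the reactant side's.

A correction of +5.1 kcal/mol leads from this step's reaction energy of -46.6 kcal/mol in electronic energy to -41.5 kcal/mol with zero-point energy.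

The correction is a change in zero-point energy, the energy that every vibration keeps even at absolute zero: two molecules end as one, so free motion has turned into further vibrations, and the product side holds more zero-point energy.

Across all classes, over 22,029 computed steps in which two molecules become one (none larger than 28 non-hydrogen atoms), the median of the corrections is +4.5 kcal/mol and four in five fall between +3.4 kcal/mol and +5.6 kcal/mol; so a step of no known class is estimated by its electronic reaction energy plus 4.5 kcal/mol, with 1.1 kcal/mol as the margin. That count is mostly of cycloadditions, though, and a whole class of any kind can lie outside its margin.

Narrowed to this class (383 counted steps) the median correction is +4.8 kcal/mol and four in five fall between +4.2 kcal/mol and +5.2 kcal/mol; this step lies inside that range.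

For a further step of the class: add 4.8 kcal/mol to its electronic reaction energy to obtain the one with zero-point energy; margin 0.6 kcal/mol, as far as that range reaches from the median; both margins are on the correction between the two kinds of energy, neither on the level's own error.

On this step the coarser rule gives -42.1 kcal/mol against -41.5 kcal/mol computed: 0.6 kcal/mol apart, inside the coarser rule's margin of 1.1 kcal/mol.

Worked with the class's median, -46.6 kcal/mol plus 4.8 kcal/mol comes to -41.8 kcal/mol, 0.3 kcal/mol from the computed -41.5 kcal/mol, inside the class's margin of 0.6 kcal/mol; here the class's rule comes nearer.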